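Take the reaction as drawn, `Fc1ccccc1[C:7]#[N+:8][S-:6].C[C:9]#[C:4]C=O>>C[c:9]1[s:6][n:8][c:7](-c2ccccc2F)[c:4]1C=O`, and start with the groups that sit on or next to its reacting atoms.

The step drawn here, read from left to right, is a 1,3-dipolar cycloaddition of a nitrile sulfide to an alkyne.

What is `Fc1ccccc1[C:7]#[N+:8][S-:6]`? Its reacting part is a chain of three atoms: C7, N8 and S6. C7 is triple-bonded to N8, N8 carries a positive formal charge, and S6, the end atom, carries a negative one. C7 bears a phenyl ring with a fluorine on the ortho position, the ring carbon next to the point of attachment. Nothing else stands on N8 or S6.

And `C[C:9]#[C:4]C=O`? This is an alkyne of four carbons, and C9 and C4 are the two carbons of its triple bond. C9 bears a methyl group. C4 bears a formyl group, the aldehyde carbon with its oxygen and hydrogen. The two ends of the alkyne carry different groups, so you have to read off which end meets which end of the other molecule.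

Which atoms join, then? Follow the labels across the arrow. C7-C4 forms: the carbon bearing the fluorinated phenyl ring binds the alkyne carbon bearing the formyl group. S6-C9 forms: the sulfur end binds the alkyne carbon bearing the methyl group. No bond breaks as drawn. C7-N8, a triple bond in `Fc1ccccc1C#[N+][S-]`, and C4-C9, a triple bond in `CC#CC=O`, each become a bond of a ring.

What comes out? In `C[c:9]1[s:6][n:8][c:7](-c2ccccc2F)[c:4]1C=O` there is a new five-membered ring of S6, N8, C7, C4 and C9, uncharged as drawn, with the fluorinated phenyl ring on C7, the formyl group on C4 and the methyl group on C9.

Both barriers count from the separated molecules, at B3LYP-D3(BJ)/def2-SVP in the gas phase, with geometries and harmonic frequencies of that level; in this class two molecules meet at the saddle point.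

Added here is the change in zero-point energy, the energy that a molecule's vibrations keep even at absolute zero.

A correction of +0.8 kcal/mol leads from 4.0 kcal/mol in electronic energy to 4.8 kcal/mol with zero-point energy.

Four in five of 337 counted reactions of the class show a correction from +0.3 kcal/mol to +0.8 kcal/mol, median +0.5 kcal/mol.

A margin of 0.3 kcal/mol around the electronic barrier plus 0.5 kcal/mol took in at least four in five of these reactions: keep it for a further reaction.

Here: 4.5 kcal/mol by the sum, 4.8 kcal/mol by the calculation: 0.3 kcal/mol apart, inside the margin.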